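Looking at `O=C(Nc1cnc2ccccc2c1)c1cccc(Cl)[c:4]1[O-:1].C=C[CH2:3][Br:8]>>C=C[CH2:3][O:1][c:4]1c(Cl)cccc1C(=O)Nc1cnc2ccccc2c1.[Br-:8]`, the forecaster thought O1 a poor nucleophile for an oxyanion. The reaction is a substitution of halide by an aryloxide. As drawn, O1-C3 forms and C3-Br8 breaks, and bromine appears as the bromide ion. In the substrate, C4 carries O1, one ring neighbour of C4 carries the chlorine, and the other ring neighbour carries the amide carbon. In the allyl bromide, C3 carries Br8 and the vinyl group.

The forecaster reasoned that the charge on O1 was spread into the ring. It thought the chlorine and the amide carbonyl would pull density away as well. The forecaster expected the hydrogen on the amide nitrogen to cling to O1, and it expected the ring system on that nitrogen to tighten the contact. That contact should have to weaken as the lone pair of O1 turned toward C3, which would raise the barrier.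

The forecaster reasoned that two things should help on the other side. The vinyl group next to C3 should stabilise the transition state, and bromide should be an excellent leaving group. It assumed that trading a well-stabilised aryloxide for bromide would put the transition state near the middle of the change. The forecaster expected a stretched C3-Br8 and a partly formed O1-C3 there, and it expected a barrier above that of a simple alkoxide.

Geometries and energies come from OrbMol v2, a neural network potential. Read free energy (298 K, 1 atm, low modes after Grimme), gas phase, counted from the complex of the two partners, unless said otherwise. For this step the calculation gives a 20.5 kcal/mol barrier. The blind forecast of 14.0 kcal/mol for the barrier turned out 6.5 kcal/mol too low. Only one starting conformer was followed.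

GFN2-xTB supplied the Wiberg bond orders and the charges. On the bromine side, the computed structures have C3-Br8 at 1.98 Å at the reactant end of the path and C3-Br8 at 2.66 Å at the transition state. The forecast of 2.37 Å for C3-Br8 turned out 0.29 Å too short. The same saddle point carries a C3-Br8 bond order of 0.34. On charge, the substrate has given up charge at the transition state, and the allyl bromide has taken up charge at the transition state.

Around O1 the saddle point shows an O1-C3 bond order of 0.40 at the transition state and a C4-O1 bond order of 1.24. The oxygen side of the computed structures has O1-C3 at 1.45 Å at the product end of the path and O1-C3 at 1.91 Å at the transition state. The forecast of 2.00 Å for O1-C3 turned out 0.09 Å too long. The potential learned to reproduce ωB97M-V/def2-TZVPD energies and forces.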